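Reading off the drawing first: `C[C:1](N/[N:8]=[CH:5]\N)=[O:4]>>C[C:1]12N[N:8]1[CH:5](N)[O:4]2` has a methyl group on the carbonyl carbon C1, and an amino group and one hydrogen on the imine carbon C5. Sorted by what happens to the bonds, this step stands with steps that start from one molecule, from two public data sets, recomputed alike, in which likewise a carbon-nitrogen bond forms, a carbon-oxygen bond forms, a carbon-nitrogen double bond becomes a single bond and a carbon-oxygen double bond becomes a single bond. Of a structure only the changing bonds, and which of them have an atom in common, decide on membership; 8 non-hydrogen atoms is the largest member's size.

The reactant is one open chain running O4, C1, a linking nitrogen that bears one hydrogen, N8, C5. O4 is the carbonyl oxygen, double-bonded to C1, and N8 is the imine nitrogen, double-bonded to C5 and bearing no hydrogen. Two bonds form: C1-N8 forms between the carbonyl carbon and the imine nitrogen, and C5-O4 forms between the imine carbon and the carbonyl oxygen. C1-O4 drops to a single bond, and C5-N8 drops to a single bond. At the saddle point, C1, O4, C5 and N8 make up a ring of four atoms.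

The product has two rings that share the new bond between C1 and N8: a three-membered ring closed by the linking nitrogen, and a four-membered ring closed by C5 and O4. C1 now bears its methyl group, the linking nitrogen, N8 and O4. C5 bears N8, O4, its amino group and one hydrogen. N8 bears three ring bonds, and O4 bridges C1 and C5.

Gas phase, electronic energies, barriers from the minimum at the reactant end of the path; the geometries come from B3LYP-D3(BJ)/def2-SVP. This step's barrier is 63.8 kcal/mol at M06-2X/def2-TZVP and 62.2 kcal/mol at ωB97M-V/def2-TZVP: it moves by -1.6 kcal/mol. Eight of ten of the 36 steps of its class computed alike show a move between -2.5 kcal/mol and -0.4 kcal/mol, with a median of -1.5 kcal/mol: this step lies inside that span. What carries over to a next step computed alike is the barrier at M06-2X/def2-TZVP plus the class's median, with an allowance of 1.1 kcal/mol, as an estimate of the barrier at ωB97M-V/def2-TZVP: of the steps counted, eight of ten or more bear that out. This step's own barriers, 63.8 kcal/mol at M06-2X/def2-TZVP and 62.2 kcal/mol at ωB97M-V/def2-TZVP, differ by 1.6 kcal/mol; once the median is added the distance is 0.1 kcal/mol (the sum: 62.3 kcal/mol): within the allowance. The 36 steps counted include this step.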